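`CC(C)O[C@@H:3]1[C:8](C)=[CH:4][C:6]1=O`

A: C3 carries the isopropoxy group and one hydrogen. The neighbouring C8 bears a methyl group, and C4 bears one hydrogen. C6 is the carbonyl carbon, bonded to C4 and to C3. The ring as drawn has four atoms.

B: Write out the step for me.

A: The step as drawn runs `CC(C)O[C@@H:3]1[C:8](C)=[CH:4][C:6]1=O>>CC(C)O/[CH:3]=[C:8](\C)[CH:4]=[C:6]=O`.

B: What kind of step is that?

A: As drawn, from left to right, this step is an electrocyclic ring opening of a cyclobutenone to a vinylketene.

B: Which bonds change?

A: C6-C3 breaks. C8-C3 rises to a double bond, C6-C4 rises to a double bond, and C4-C8 drops to a single bond.

B: What would one expect from the structures alone?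

A: The forecaster reasoned that the isopropoxy oxygen on C3 would rotate outward and help the opening with its lone pairs. The forecaster judged that this would bring the barrier below that of an unsubstituted ring. The forecaster thought that turning a ketone into a ketene would offset the energy gained on opening the ring, so it expected the step to end uphill.

B: Then let us go to the numbers.

A: What follows is electronic energy at ωB97M-V/def2-TZVP on geometries from B3LYP-D3(BJ)/def2-SVP in the gas phase wherever nothing else is named, with each barrier counted from the reactant at its lowest located minimum.

B: How high is the saddle point?

A: The calculation gives a barrier in electronic energy above the reactant at its lowest located minimum at ωB97M-V/def2-TZVP//B3LYP-D3(BJ)/def2-SVP in the gas phase that comes to 24.7 kcal/mol. The blind forecast of 27.0 kcal/mol for the barrier in electronic energy above the reactant at its lowest located minimum at ωB97M-V/def2-TZVP//B3LYP-D3(BJ)/def2-SVP in the gas phase was 2.3 kcal/mol too high.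

B: And with zero-point energy?

A: The saddle point then has a barrier in electronic energy with zero-point energy above the reactant at its lowest located minimum at ωB97M-V/def2-TZVP//B3LYP-D3(BJ)/def2-SVP in the gas phase that comes to 22.9 kcal/mol.

B: Enthalpy next?

A: That step along the ladder yields a barrier in enthalpy above the reactant at its lowest located minimum at ωB97M-V/def2-TZVP//B3LYP-D3(BJ)/def2-SVP in the gas phase that comes to 23.0 kcal/mol.

B: And free energy?

A: The harmonic treatment arrives at a barrier in free energy (harmonic, 1 atm) above the reactant at its lowest located minimum at ωB97M-V/def2-TZVP//B3LYP-D3(BJ)/def2-SVP in the gas phase that comes to 22.8 kcal/mol. Handling the low modes separately leaves a barrier in free energy (low modes after Grimme, 1 atm) above the reactant at its lowest located minimum at ωB97M-V/def2-TZVP//B3LYP-D3(BJ)/def2-SVP in the gas phase that comes to 22.9 kcal/mol.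

B: What does a standard state do in all this?

A: A standard state names the reference concentration or pressure at which each species in a free energy is counted. The harmonic route on the molar state shows a barrier in free energy (harmonic, 1 M) above the reactant at its lowest located minimum at ωB97M-V/def2-TZVP//B3LYP-D3(BJ)/def2-SVP in the gas phase that comes to 22.8 kcal/mol. Its low-mode partner shows a barrier in free energy (low modes after Grimme, 1 M) above the reactant at its lowest located minimum at ωB97M-V/def2-TZVP//B3LYP-D3(BJ)/def2-SVP in the gas phase that comes to 22.9 kcal/mol.

B: Does the count have another starting point?

A: The path itself supplies one, with a barrier in electronic energy above the minimum at the reactant end of the path at ωB97M-V/def2-TZVP//B3LYP-D3(BJ)/def2-SVP in the gas phase that comes to 24.7 kcal/mol.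

B: Where does the step lead?

A: The path closes with a reaction energy in electronic energy between the minima at the two ends of the path at ωB97M-V/def2-TZVP//B3LYP-D3(BJ)/def2-SVP in the gas phase that comes to 0.4 kcal/mol. A second level gives a reaction energy in electronic energy between the minima at the two ends of the path at B3LYP-D3(BJ)/def2-SVP in the gas phase that comes to -1.5 kcal/mol. A third count gives a reaction energy in electronic energy between the separate, relaxed molecules of the two sides at ωB97M-V/def2-TZVP//B3LYP-D3(BJ)/def2-SVP in the gas phase that comes to -0.6 kcal/mol. The blind forecast of 6.0 kcal/mol for the reaction energy in electronic energy between the separate, relaxed molecules of the two sides at ωB97M-V/def2-TZVP//B3LYP-D3(BJ)/def2-SVP in the gas phase was 6.6 kcal/mol too high.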